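`C[CH2:1][OH:4].CCO[C@@H](C)[CH:5]=[O:6]>>C[CH:1]=[O:4].CCO[C@@H](C)[CH2:5][OH:6]`

`C[CH2:1][OH:4].COC(=O)C[C@H](C)[CH:5]=[O:6]>>C[CH:1]=[O:4].COC(=O)C[C@H](C)[CH2:5][OH:6]`

One class holds both reactions shown: taken from left to right as drawn, either one is an uncatalysed transfer of two hydrogens from an alcohol to a carbonyl group.

One group separates the two structures: the ethoxy member carries an ethoxy group where the (methoxycarbonyl)methyl member carries a (methoxycarbonyl)methyl group. In the ethoxy member, that group is joined through its oxygen; in the (methoxycarbonyl)methyl member, it is joined through a methylene carbon that bears the methyl ester. The left-hand side of each reaction holds two molecules: ethanol, with C1 bearing the hydroxyl oxygen O4, and an aldehyde with C5 as its carbonyl carbon and O6 as its carbonyl oxygen. The right-hand side also holds two molecules: acetaldehyde, with C1 and O4 now its carbonyl pair, and a primary alcohol, with O6 now the hydroxyl oxygen on C5. The bond changes are the same in both reactions. Two bonds form, H1-C5 and H4-O6. Two bonds break, H1-C1 and O4-H4. C1-O4 rises to a double bond, and C5-O6 drops to a single bond. The changed group stands on none of the atoms whose bonds change. On both sides of each reaction, it sits on the carbon next to C5.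

The four numbers rest on the structures optimised in the gas phase; neither the kind of energy nor the level changes: each number is an electronic reaction energy at B3LYP-D3(BJ)/def2-SVP; lower means more negative or less positive, and a lower member is named only where the two differ by more than 1.0 kcal/mol; one definition serves both members: right-hand side less left-hand side, taken between the separate, relaxed molecules of the two sides.

Taken in the gas phase, the reaction energy is -4.7 kcal/mol in the ethoxy member's case and -3.4 kcal/mol in the (methoxycarbonyl)methyl member's; the two differ by 1.3 kcal/mol, with the ethoxy member the lower.

The ethoxy member has a reaction energy of -4.7 kcal/mol in a conductor-like polarizable continuum model of toluene, the (methoxycarbonyl)methyl member one of -2.6 kcal/mol: a difference of 2.1 kcal/mol, and the ethoxy member lies lower.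

Subtracting the ethoxy member's reaction energy from the (methoxycarbonyl)methyl member's gives the energy of a formal exchange: the (methoxycarbonyl)methyl member's reaction forwards, the ethoxy member's backwards.

The step from the gas phase to the conductor-like model of toluene changes the reaction energy of the ethoxy member by 0.0 kcal/mol and that of the (methoxycarbonyl)methyl member by +0.8 kcal/mol; the difference was +1.3 kcal/mol and becomes +2.1 kcal/mol: a change of 0.8 kcal/mol.

In this class, where 242 pairs of 215 reactions are counted, signs aside, the median is 0.5 kcal/mol for a reaction energy's shift and 0.3 kcal/mol for a difference's change, and 0.6 kcal/mol bounds the change in eight pairs out of ten; for the 153 pairs that can be ranked in the gas phase, the ranking in the conductor-like model of toluene is the same in 146, reversed in none and too close to call in 7; this pair was itself counted.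

On a further pair from this class, the difference in the gas phase is kept as the estimate in the conductor-like model of toluene, with 0.6 kcal/mol either way covering eight cases out of ten; the ranking is kept in 146 of 153 ranked pairs; for a single reaction energy the median shift is 0.5 kcal/mol, above the difference's 0.3 kcal/mol yet under two times that; the counts compare one setting with the other and give no verdict on the continuum model.

This pair's own difference changes by 0.8 kcal/mol between the two settings, outside the rule's 0.6 kcal/mol; in the gas phase as in the conductor-like model of toluene, the lower reaction energy belongs to the ethoxy member.

How often such an estimate holds was counted on some computed cases of the class; for further cases it may hold less often.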